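Look at which groups sit on the reacting atoms in `C[N:4]=[N+:8]=[N-:7].CN(C)C(=O)[C:5]1=[CH:6]CCC1>>CN(C)C(=O)[C@@:5]12CCC[C@@H:6]1[N:4](C)[N:8]=[N:7]2`. C5 carries the dimethylamide group, and its ring neighbour C6 carries one hydrogen. Both belong to a ring of five carbons. On the other partner a methyl group sits on N4, N8 stands in the middle, and N7 at the end of the chain carries no group.

What has to happen here? The step drawn here, read from left to right, is a 1,3-dipolar cycloaddition of an azide to an alkene. The new bonds are N4-C6 and N7-C5. C6-C5 drops to a single bond, and N4-N8 drops to a single bond.

What would you reason from the drawing alone? Bending the linear azide and pyramidalising C5 and C6 should cost energy. The forecaster reasoned that the amide should make the double bond somewhat electron-poor. It reasoned that this should help N7 act as the nucleophilic end, but it mistook N7 for that end, which in an azide is the substituted nitrogen, here N4. It thought the substituted carbon C5 would be a harder place for N7 to land, and it thought the methyl on N4 would have to approach C6 over a fused bicycle. For the overall energy, the forecaster expected two strong sigma bonds to replace weaker pi bonds, and it expected the fused ring and the lost amide conjugation to take some of that gain back.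

How high is the climb, then? For the numbers, unless something else is named, an energy here is an electronic energy at ωB97M-V/def2-TZVP on geometries from B3LYP-D3(BJ)/def2-SVP in the gas phase and a barrier is counted from the separated molecules. In the calculation you meet a 16.8 kcal/mol barrier above the separated molecules, in electronic energy at ωB97M-V/def2-TZVP//B3LYP-D3(BJ)/def2-SVP in the gas phase. The blind forecast of 24.0 kcal/mol for the barrier in electronic energy above the separated molecules at ωB97M-V/def2-TZVP//B3LYP-D3(BJ)/def2-SVP in the gas phase was 7.2 kcal/mol too high.

Now hold the structures fixed and change the method. What do you get? On the geometries optimised at B3LYP-D3(BJ)/def2-SVP, the saddle point's and those of the minima on both sides, the barrier in electronic energy above the separated molecules in the gas phase comes to 11.0 kcal/mol at B3LYP-D3(BJ)/def2-SVP, 15.4 kcal/mol at M06-2X/6-311+G(d,p), 16.3 kcal/mol at ωB97X-D/6-311+G(d,p), 19.6 kcal/mol at ωB97X-D/def2-TZVP and 16.8 kcal/mol at ωB97M-V/def2-TZVP. Take these one at a time. Set against B3LYP-D3(BJ)/def2-SVP, M06-2X/6-311+G(d,p)//B3LYP-D3(BJ)/def2-SVP raises the barrier, counted from the separated molecules, by 4.4 kcal/mol; both barriers are in electronic energy in the gas phase. Next, set against B3LYP-D3(BJ)/def2-SVP, ωB97X-D/6-311+G(d,p)//B3LYP-D3(BJ)/def2-SVP raises the barrier, counted from the separated molecules, by 5.3 kcal/mol; both barriers are in electronic energy in the gas phase. One comparison remains. Set against B3LYP-D3(BJ)/def2-SVP, ωB97X-D/def2-TZVP//B3LYP-D3(BJ)/def2-SVP raises the barrier, counted from the separated molecules, by 8.6 kcal/mol; both barriers are in electronic energy in the gas phase.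

Where does the step lead? The step has a reaction energy that comes to -29.8 kcal/mol between the minima at the two ends of the path, in electronic energy at ωB97M-V/def2-TZVP//B3LYP-D3(BJ)/def2-SVP in the gas phase. You also get a reaction energy that comes to -25.2 kcal/mol between the minima at the two ends of the path, in electronic energy at B3LYP-D3(BJ)/def2-SVP in the gas phase. And you find a reaction energy that comes to -36.0 kcal/mol between the separate, relaxed molecules of the two sides, in electronic energy at ωB97M-V/def2-TZVP//B3LYP-D3(BJ)/def2-SVP in the gas phase. The blind forecast of -26.0 kcal/mol for the reaction energy in electronic energy between the separate, relaxed molecules of the two sides at ωB97M-V/def2-TZVP//B3LYP-D3(BJ)/def2-SVP in the gas phase was 10.0 kcal/mol too high.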